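The structures: `Fc1ccc(cc1)/[N:5]=[CH:11]/c1cnc(cc1)-c1cc2cc[nH]c2cc1.O=[C:9]([C@@H]1CCC[N:6]1/[CH:4]=[CH:2]/C)[OH:10]>>[C@@H]1(/[N+:6](=[CH:4]/[C@@H:2](C)[C@H:11](c2ccc(nc2)-c2ccc3c(cc[nH]3)c2)[NH:5]c2ccc(F)cc2)CCC1)[C:9](=O)[O-:10]`. The first thought was that the enamine carbon C2 would add to the imine carbon C11 while the carboxylic acid would deliver H10 from O10 to N5. The forecaster reasoned that one cyclic arrangement would avoid a free amide anion. The lone pair on N6 was expected to push electron density through C4 into C2. The forecaster judged that the fluoroaryl group would moderately reduce the basicity of N5. As the carbon-carbon bond formed, N5 should gain amide-like charge and become strongly basic. In the gas phase nothing should stabilise separated charges, so the proton should move substantially along with carbon-carbon bond formation. The forecaster therefore expected H10 near the middle of its transfer and slightly closer to N5. The oxygen-hydrogen bond should be well stretched beyond its normal length, and the nitrogen-hydrogen bond should be longer than a finished one. For the barrier, the forecaster reasoned that a weak contact between the acid and the imine nitrogen would offset part of an intrinsic barrier. Dispersion contact between the large aromatic substrate and the catalyst should offset a further part. Charge separation was thought to hurt, while the electronic reference was thought to help. The forecaster concluded that the electronic barrier would be positive.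

The step is an addition of a proline enamine to an imine. Between the drawn sides, C11-C2 and N5-H10 form and H10-O10 breaks. C4-C2 drops to a single bond, N5-C11 drops to a single bond, and N6-C4 rises to a double bond. In the product, N6 bears a positive formal charge and O10 a negative one.

On the oxygen side, the reactant carries H10-O10 of length 0.98 Å at the path's start. The optimised saddle point carries H10-O10 measuring 1.66 Å at the transition state. The forecast of 1.28 Å for H10-O10 was 0.38 Å too short. On the nitrogen side, the transition state shows N5-H10 measuring 1.05 Å in the transition state. The forecast of 1.22 Å for N5-H10 came out 0.17 Å too long. The product has an N5-H10 separation of 1.02 Å at the path's end. Between the two carbons, the saddle point holds C11-C2 at 2.23 Å at the transition state, and the product holds C11-C2 at 1.58 Å at the product end.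

Wiberg bond orders come from GFN2-xTB. Around H10, the transition state has an N5-H10 bond order of 0.81 at the saddle and an H10-O10 bond order of 0.08. The carbon-carbon pair stands at a C11-C2 bond order of 0.31. In the enamine unit, the saddle point shows a C4-C2 bond order of 1.39 and an N6-C4 bond order of 1.40. The imine unit has an N5-C11 bond order of 1.34, and the acid group has an O10-C9 bond order of 1.41.

Now the energies. Gas-phase electronic energy is meant, counted from the separate molecules. The origin of energies and geometries is OrbMol v2, which is a neural network potential. For the drawn step, the computation returns a -11.1 kcal/mol reaction energy, between the isolated, relaxed molecules of the two sides. The step faces a 5.0 kcal/mol barrier; the blind forecast of 7.0 kcal/mol for the barrier proved 2.0 kcal/mol too high. The barrier is that of a single initial conformer. The potential approximates ωB97M-V with def2-TZVPD. To agree with DFT on steps of this kind, the energy of the saddle point was lowered by three tenths of a kcal/mol. Zero-point energy is missing from the electronic energies, and a hydrogen moves in this step.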